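In `CC(=O)[CH:2]=[N+:5]=[N-:4].CCO[C:1](C)=[CH2:8]>>CCO[C@@:1]1(C)[C@@H:2](C(C)=O)[N:5]=[N:4][CH2:8]1` two bonds have to be made, C2-C1 and N4-C8. No bond breaks outright and no atom leaves; the remaining changes are changes of bond order. C2-N5 drops to a single bond, and C1-C8 drops to a single bond. N5-N4 is drawn as a double bond on both sides of the arrow. The left-hand partner is a diazo ketone. C2 carries one hydrogen and an acetyl group and is doubly bonded to N5, which bears the formal positive charge, and the terminal N4 bears the formal negative charge. The chain C2, N5, N4 therefore offers two ends, C2 and N4. The right-hand partner is an enol ether. Its double bond C1-C8 links C1, which carries an ethoxy group and a methyl group, to the methylene end C8. That partner offers two ends as well, so each end of the chain can meet one end of the double bond. As drawn, C2 meets C1, the carbon with the ethoxy group, and N4 meets the methylene end C8, in the same step. The product is a five-membered ring running C1, C2, N5, N4, C8, and it carries no formal charge. The acetyl group stays on C2, the ethoxy and methyl groups stay on C1, and no hydrogen moves. C1 and C2 each end up with four different substituents, so the product has two stereocentres. At the saddle point the reacting atoms form a ring of five atoms, and the acetyl carbonyl group is s-trans to the C2-N5 bond.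

Each number in a solvent rests on single points at the gas-phase geometries, in electronic energy at B3LYP-D3(BJ)/def2-SVP, and is set against the gas phase; the barrier is counted from the complex of the two partners; up to 0.5 kcal/mol counts as about the same. The saddle point in question links the complex of `CC(=O)[CH:2]=[N+:5]=[N-:4]` and `[CH2:8]=[C:1](C)OCC` to `CCO[C@:1]1(C)[CH2:8][N:4]=[N:5][C@@H:2]1C(C)=O`. For this step the calculation gives a barrier of 26.2 kcal/mol in the gas phase. Acetonitrile raises the barrier by 0.4 kcal/mol in the conductor-like model and lowers it by 0.1 kcal/mol in SMD: both count as about the same as in the gas phase. Toluene raises the barrier by 0.2 kcal/mol in the conductor-like model and lowers it by 0.3 kcal/mol in SMD: both count as about the same as in the gas phase. In the conductor-like model the barrier comes out about the same in acetonitrile and in toluene: 0.2 kcal/mol apart. The charges are IAO charges. The labelled atoms are C1 and C8 of the carbon-carbon double bond and C2, N5 and N4 of the diazo group, and at them C2-C1 and N4-C8 form, and C2-N5 and C1-C8 drop to single bonds. The labelled atoms bear 0.31 e less charge, whatever its sign, at the transition state than at the reactant end of the path. Of every 100 steps computed alike whose labelled atoms bear over 0.10 e less charge, signs aside, at the transition state, acetonitrile in the conductor-like model lowers the barrier in 31, leaves it about the same in 36 and raises it in 33: this step is one of the 36 with about the same barrier; in SMD acetonitrile leaves this step's barrier about the same.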